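The bonds to be made and broken in `COC(=O)CC[C:5](CCC(=O)OC)=[O+:9][O-:2]>>COC(=O)CC[C:5]1(CCC(=O)OC)[O:9][O:2]1` come to one: C5-O2 forms, and no bond breaks as drawn. The step drawn here, read from left to right, is a closure of a carbonyl oxide to a dioxirane. One molecule stands on each side of the arrow, and both sides hold the same atoms. On the left, C5 has three bonded neighbours: O9, joined to it by a double bond, and two carbon chains. Each chain runs through two methylene groups to a methyl ester group, and the two chains are identical as drawn. O9 carries a formal positive charge and has O2 as its second neighbour. O2 is the terminal atom of this unit, bonded to O9 alone, and carries a formal negative charge. These two charges cancel, and the reactant is neutral overall. On the right, O2 has C5 as its second neighbour, and C5-O9 drops to a single bond. The product contains a three-membered ring of one carbon atom and two oxygen atoms. C5 is the ring carbon, with four neighbours: O9, O2 and the two chains, each joined to it by a single bond. The product is drawn with no formal charge on any atom. The two levels differ in how the energy is computed, not in the structures: the geometries are those of B3LYP-D3(BJ)/def2-SVP; the energies are electronic, in the gas phase; each reaction energy is taken between the reactant and the product, each at its lowest located minimum. This step's reaction energy reads -17.8 kcal/mol at B3LYP-D3(BJ)/def2-SVP and -23.2 kcal/mol at ωB97M-V/def2-TZVP: a shift of -5.4 kcal/mol. For this class (32 counted steps), the shift has a median of -4.6 kcal/mol, eight of ten from -5.9 kcal/mol to -3.8 kcal/mol; this step, one of those counted, lies inside that span. For a further step in this class, the class's rule gives that step's reaction energy at ωB97M-V/def2-TZVP as the one at B3LYP-D3(BJ)/def2-SVP less 4.6 kcal/mol, with a margin of 1.3 kcal/mol, as far as that span reaches from the median; what the margin covers is the shift's spread among the counted steps, not the error of either level. This step by the rule: -17.8 kcal/mol less 4.6 kcal/mol comes to -22.4 kcal/mol; the value computed at ωB97M-V/def2-TZVP is -23.2 kcal/mol, a gap of 0.8 kcal/mol, inside the margin; the rule aside, 5.4 kcal/mol separates the value at B3LYP-D3(BJ)/def2-SVP from the value at ωB97M-V/def2-TZVP.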